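On seeing `C[C:6](C)=[CH:2][N:4]=[O:5]` and `C[C:6]1(C)[CH:2]=[N:4][O:5]1`, the forecaster thought of a thermal ring closure of a chain of four atoms. The chain runs from C6 through C2 and N4 to O5. Its two ends meet, C6-O5 forms, and the product is a ring of four atoms that carries two methyl groups on C6. As drawn, no bond breaks.

What would such a closure cost? The forecaster reasoned that the price should lie in twisting the two chain ends toward each other and in making a small ring. It expected closures of this kind to be costly in an all-carbon chain, but it thought the nitroso group would ease the step. In the forecaster's view the oxygen would act as a nucleophile toward the terminal carbon, so that the closure should take on some charge separation. The forecaster argued that the two methyl groups would help C6 to carry positive character and would steady the ring carbon of the product. From all this a barrier below that of an all-carbon closure was expected.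

Where would the saddle point lie on the way? The forecaster judged that the small ring should leave the step with no pull to speak of toward the product. It reasoned that the transition state would then be central. For the forming bond the forecaster pictured a contact already developed in part, and it expected a distance between the separation of the open chain and the bond length of the ring.

Now the calculation, beginning with geometry. The reacting atoms form a ring of four atoms at the transition state, and the path has a single stage. The optimised saddle point has C6-O5 measuring 2.14 Å at the transition state, against C6-O5 measuring 1.48 Å at the product end of the path. On that distance, the blind forecast of 2.00 Å for C6-O5 at the transition state was 0.14 Å too short, which counts as a hit.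

How far have the bonds come at that point? A word on definitions: charges are IAO charges and bond orders are Wiberg bond orders in the IAO basis, at B3LYP-D3(BJ)/def2-SVP. The new contact shows a bond order of 0.46 for C6-O5 at the transition state, and C6-O5 stands at 44% of its change in bond order. Around the rest of the ring stand a bond order of 1.21 for C6-C2, a bond order of 1.58 for C2-N4 and a bond order of 1.37 for N4-O5. The blind forecast that the transition state would be central holds: the saddle point is central.

What do the two ends of the chain carry? The carbon end goes from 0.10 e on C6 at the reactant end of the path to 0.19 e on C6 at the transition state. The oxygen end goes from -0.29 e on O5 at the reactant end of the path to -0.35 e on O5 at the transition state.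

How high is the climb, and where does the path end? For the energies, what follows is electronic energy at M06-2X/def2-TZVP on geometries from B3LYP-D3(BJ)/def2-SVP in the gas phase wherever nothing else is named, with each barrier counted from the minimum at the reactant end of the path. Between its two ends the path shows a -6.3 kcal/mol reaction energy in electronic energy between the minima at the two ends of the path at M06-2X/def2-TZVP//B3LYP-D3(BJ)/def2-SVP in the gas phase. At this level the step has more pull toward the product than the forecaster had guessed. Across the three methods, the barrier in electronic energy above the minimum at the reactant end of the path in the gas phase, always with the saddle point and the minima on both sides as optimised at B3LYP-D3(BJ)/def2-SVP, comes to 32.8 kcal/mol at B3LYP-D3(BJ)/def2-SVP, 33.0 kcal/mol at ωB97M-V/def2-TZVP and 36.3 kcal/mol at M06-2X/def2-TZVP. Against the last of these values, the blind forecast of 24.0 kcal/mol for the barrier in electronic energy above the minimum at the reactant end of the path at M06-2X/def2-TZVP//B3LYP-D3(BJ)/def2-SVP in the gas phase was 12.3 kcal/mol too low.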